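The forecaster could see the drawn structures of two molecules, the bonds that change, the level of theory and the medium; it could see no number of the calculation. The step is drawn as `[CH:4]#[N+:2][CH2-:5].CCOC(=O)/[CH:8]=[CH:3]/C>>CCOC(=O)[C@H:8]1[CH:4]=[N:2][CH2:5][C@@H:3]1C`. The step drawn here, read from left to right, is a 1,3-dipolar cycloaddition of a nitrile ylide to an alkene. Partner A is `[CH:4]#[N+:2][CH2-:5]`, which bears N2, C4 and C5, and partner B is `C/[CH:3]=[CH:8]/C(=O)OCC`, which bears C3 and C8. Partner A is a chain of three heavy atoms: C4 carries one hydrogen and is joined to N2 by a triple bond, N2 bears a formal positive charge, and C5 is a methylene end with a formal negative charge. In partner B the double bond C8-C3 carries the ester group on C8 and the methyl group on C3. The two new bonds are C4-C8 and C5-C3; C8-C3 drops to a single bond, and N2-C4 drops from a triple to a double bond. The product holds a five-membered ring with one nitrogen atom, and it keeps the ester group and the methyl group as substituents.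

The forecaster reasoned that the ester group on C8 would polarize the alkene and make C3 the electrophilic position. It reasoned that partner A would be a strongly nucleophilic dipole with its donor character on the methylene end at C5, though it probably mistook the end: in a simple nitrile ylide the more nucleophilic one is usually the nitrile carbon, here C4. The forecaster concluded that the nucleophilic end of the dipole should pair with the electrophilic end of the alkene. On the forecaster's premise about C5, the C5-C3 contact should therefore be the short one at the transition state, and the C4-C8 contact should stay the long one. The forecaster judged the dipole to be very reactive and the frontier orbital gap to be small. It expected an early transition state with long forming bonds. It also expected the dipole to stay nearly linear at C4. The forecaster assumed that the complex of the two partners would already have paid part of the entropy cost. It expected the loss of residual rotational freedom and the cost of the methyl group to weigh on the barrier on top of that.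

For the energies, barriers are counted from the complex of the two partners; unless something else is named they are given in free energy (low modes after Grimme, 1 M), in the gas phase, at ωB97M-V/def2-TZVP//B3LYP-D3(BJ)/def2-SVP. The calculation finds a barrier of 2.1 kcal/mol in electronic energy above the separated molecules at B3LYP-D3(BJ)/def2-SVP in the gas phase. Next comes a barrier of 11.7 kcal/mol in free energy (low modes after Grimme, 1 M) above the complex of the two partners at ωB97M-V/def2-TZVP//B3LYP-D3(BJ)/def2-SVP in the gas phase. The blind forecast of 16.0 kcal/mol for the barrier in free energy (low modes after Grimme, 1 M) above the complex of the two partners at ωB97M-V/def2-TZVP//B3LYP-D3(BJ)/def2-SVP in the gas phase lies 4.3 kcal/mol over the calculated value. The step ends with a -60.5 kcal/mol reaction energy in free energy (low modes after Grimme, 1 M) between the minima at the two ends of the path at ωB97M-V/def2-TZVP//B3LYP-D3(BJ)/def2-SVP in the gas phase. On the cost of reaching the saddle point, the electronic distortion energy of partner B at B3LYP-D3(BJ)/def2-SVP in the gas phase, 5.0 kcal/mol, is smaller than that of partner A, 11.4 kcal/mol. Against that stands an electronic interaction energy of -14.2 kcal/mol between the two distorted partners at the transition state at B3LYP-D3(BJ)/def2-SVP in the gas phase.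

The transition state is s-cis: the oxygen of the carbonyl group on C8 stands on the same side of its bond to C8 as the double bond C8-C3. The optimised geometry holds C4-C8 measuring 2.49 Å at the transition state, and the forecast of 2.60 Å for C4-C8 is 0.11 Å longer than the calculated value and counts as a hit. The ring closure also involves C5-C3 measuring 2.36 Å, and the forecast of 2.20 Å for C5-C3 is 0.16 Å shorter than the calculated value. The finished ring has C4-C8 measuring 1.53 Å at the product end of the path and C5-C3 measuring 1.55 Å.

How far have the bonds come? Here charges are IAO charges and bond orders are Wiberg bond orders in the IAO basis, at B3LYP-D3(BJ)/def2-SVP. The saddle point carries C4-C8 with a bond order of 0.19 at the transition state and C5-C3 with a bond order of 0.28. Among the bonds already present in the partners, the same point shows C8-C3 with a bond order of 1.59 and N2-C5 with a bond order of 1.43. In terms of progress, C4-C8 has made 20% of its change in bond order, and C5-C3 has made 28% of its change in bond order. The two forming bonds have made 24% of their change in bond order on average. The calculation also gives a synchronicity of 0.82 at the transition state. Along the path the bonds change in one stage. The blind forecast that the transition state would be early holds: the transition state is early.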